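In `CC(=O)[C:7]#[N+:4][O-:6].CS(=O)(=O)/[CH:5]=[CH:1]/C>>CC(=O)[C:7]1=[N:4][O:6][C@@H:1](C)[C@@H:5]1S(C)(=O)=O` the groups at the reacting atoms can be read off the structures as drawn: an acetyl group sits on C7, a methylsulfonyl group on C5 and a methyl group on C1, while N4 and O6 bear no group of their own. The step drawn here, read from left to right, is a 1,3-dipolar cycloaddition of a nitrile oxide to an alkene. The nitrile oxide contains the three-atom chain C7, N4, O6. C7 is triply bonded to N4, and N4 bears a formal positive charge and is singly bonded to O6, which bears a formal negative charge. The acetyl group is attached to C7 through its carbonyl carbon, so a carbonyl group stands directly next to the carbon end of the chain. In the alkene, C5 and C1 are joined by a double bond, and each of these two carbons carries one hydrogen. C5 is bonded directly to the sulfur of the methylsulfonyl group, and that sulfur holds two oxo oxygens and a methyl group. Two bonds form in this step: C7-C5 joins the carbon end of the nitrile oxide to the sulfonyl-bearing alkene carbon, and O6-C1 joins the oxygen end to the methyl-bearing alkene carbon. No bond breaks as drawn. C7-N4 drops to a double bond, and C5-C1 drops to a single bond. The formal charges on N4 and O6 are gone in the product. The product holds a five-membered ring of three carbon atoms, one nitrogen and one oxygen. Going round it, C7 is double-bonded to N4, N4 is bonded to O6, O6 to C1, C1 to C5, and C5 back to C7. The acetyl group stays on C7, now a ring carbon. The methylsulfonyl group stands on the ring carbon C5, next to C7, and the methyl group stands on the ring carbon C1, next to O6. C1 and C5 each keep one hydrogen and are drawn as stereocentres in the product. At the saddle point the reacting atoms C7, N4, O6, C1 and C5 form a ring of five atoms. A bond's progress is the share made of its change in Wiberg bond order from end to end of the path; the energies, electronic, in the gas phase, at B3LYP-D3(BJ)/def2-SVP, count from the complex of the two partners. The step has a barrier of 15.6 kcal/mol and a reaction energy of -38.7 kcal/mol. The saddle point has C7-C5 at 2.14 Å (bond order 0.30) and O6-C1 at 2.40 Å (bond order 0.21). The 1,461 steps of its class, computed alike, have a median of 26% for how far the two forming bonds have come at the saddle point, and eight of ten lie between 21% and 31%; here it is 27% on the mean: this step lies inside that span. These steps split at their median reaction energy, -34.6 kcal/mol: the more downhill half has its saddle points at a median of 24%, the other half at 29%: in this class the bonds have come less far at the saddle points of the more downhill steps; this step is of the more downhill half. Over 87 classes computed alike the classes' saddle points lie at a median of 27% in the most downhill third of the classes, by their median reaction energies (-107.9 kcal/mol to -31.5 kcal/mol), of 39% in the middle third and of 51% in the third at the uphill end (-9.5 kcal/mol to +39.7 kcal/mol); this step's class, at -34.6 kcal/mol, stands in the first third; for related steps textbooks know this direction, the more downhill the earlier the saddle point, as the Hammond postulate. A next step of this step's class has 5 points to allow for around the class's median: eight of ten or more of its steps keep within that; less far the more downhill that next step is. For steps much like this one the more reliable ωB97M-V/def2-TZVP puts the reaction energy about 7 kcal/mol lower than B3LYP-D3(BJ)/def2-SVP does, which would make it about -46 kcal/mol for this step. At ωB97M-V/def2-TZVP the median reaction energy for this step's class would be about -45 kcal/mol in place of -34.6 kcal/mol.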